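Which bonds have to be made and which have to be broken in `c1cc(c(-c2ccccc2)c(O)c1[CH:8]=[O:7])-c1ccccc1.C1(S[C:5]N(C)C=1C)C.CO>>c1(-c2ccccc2)ccc(c(c1-c1ccccc1)O)[C@H:8]([O-:7])[c:5]1[n+](C)c(c(s1)C)C.CO`? C8-C5 forms, and O7-C8 falls to a single bond. What happens here is an addition of an N-heterocyclic carbene to an aldehyde, with methanol beside the oxygen.

What stands on the reacting atoms? C8 carries one hydrogen and the benzene ring, and the ring carbon next to the one bearing C8 holds a hydroxyl group. C5 stands in its ring between the sulfur and a nitrogen that bears a methyl group. The product is drawn with a negative charge on O7 and a positive charge on that nitrogen. The methanol appears unchanged on both sides of the arrow.

Three things have to be known before anything can be said about this step: how the atoms stand at the saddle point, how much bonding is present there, and what the step costs. Take the separation of the two carbons to begin with. How close are they at the transition state, measured against the finished bond? The optimised structure shows C8-C5 of length 2.14 Å at the transition state, against a C8-C5 distance of 1.53 Å at the product end of the path.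

A distance gives separation alone. How much bond does C8-C5 carry in that picture, and how much does O7-C8 keep? The Wiberg bond orders are those of GFN2-xTB. The calculation assigns C8-C5 with a bond order of 0.33 at the transition state, beside O7-C8 with a bond order of 1.53.

That leaves the energies, and their terms have to be fixed before any figure means anything. The setting is this: values are gas-phase free energy (298 K and 1 atm, low modes after Grimme), measured from the reactant-side minimum; at the reactant end the molecules lie together as one complex. OrbMol v2 (a neural network potential) supplied the geometries and energies. The potential imitates ωB97M-V with def2-TZVPD. Every electronic energy includes a correction from a small network trained on similar steps at the potential's target DFT level. How high does the barrier lie? The calculation arrives at a 5.5 kcal/mol barrier. And what is the balance of the step? It comes out as a reaction energy of -7.8 kcal/mol from one end of the path to the other, where the products lie together as one complex. Just one starting arrangement and conformer of the partners was followed. Not drawn is a hydrogen bond at all three points, from a hydroxyl hydrogen to O7. Not drawn is a hydrogen bond at all three points, from a hydroxyl hydrogen of the methanol to O7. The thermal terms were taken from the uncorrected potential.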